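`Cl/[CH:9]=[CH:7]/[CH:5]=[CH2:4].O=C1C=C(Br)C(=O)[CH:2]=[CH:1]1`

Let us draw the ring in which the bonds change: at the saddle point the reacting atoms C1, C2, C9, C7, C5 and C4 form a ring of six, and the approach is endo. Four of these atoms come from the diene `[CH2:4]=[CH:5]/[CH:7]=[CH:9]/Cl`, whose chlorine stands on C9. The other two, C1 and C2, are the unsubstituted double bond of the bromoquinone `O=C1[CH:1]=[CH:2]C(=O)C(Br)=C1`; the bromine stands on the other double bond of that molecule and stays where it is.

Now we read the changes off the drawing. C4-C1 forms and C9-C2 forms. C4-C5 drops to a single bond, and C7-C9 drops to a single bond too. C5-C7 rises to a double bond. C1-C2 drops to a single bond. What we get is `O=C1C(Br)=CC(=O)[C@@H]2CC=C[C@H](Cl)[C@H]12`, with a new six-membered carbocycle joined to the old one along the bond between the two former alkene carbons.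

So far the structures. How high is the barrier, and how far does the number depend on the level at which we ask? Before any energy we write down our convention: the level is B3LYP-D3(BJ)/def2-SVP in the gas phase and the energies are given in electronic energy, unless something else is named; a barrier is counted from the separated molecules.

At the level of the geometries themselves we find a barrier of 5.9 kcal/mol in electronic energy above the separated molecules at B3LYP-D3(BJ)/def2-SVP in the gas phase. For the whole step the same calculation has a reaction energy of -43.7 kcal/mol in electronic energy between the separate, relaxed molecules of the two sides at B3LYP-D3(BJ)/def2-SVP in the gas phase.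

Then we keep these optimised structures and take single points on them, one level after another. We begin with a barrier of 7.0 kcal/mol in electronic energy above the separated molecules at PBE0-D3(BJ)/def2-TZVP//B3LYP-D3(BJ)/def2-SVP in the gas phase. Set against our starting number, going from B3LYP-D3(BJ)/def2-SVP to PBE0-D3(BJ)/def2-TZVP//B3LYP-D3(BJ)/def2-SVP, in electronic energy in the gas phase, raises the barrier, counted from the separated molecules, by 1.1 kcal/mol. Beside it stands a reaction energy of -44.9 kcal/mol in electronic energy between the separate, relaxed molecules of the two sides at PBE0-D3(BJ)/def2-TZVP//B3LYP-D3(BJ)/def2-SVP in the gas phase.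

What does the remaining level say of this saddle point? Its single points yield a barrier of 12.6 kcal/mol in electronic energy above the separated molecules at M06-2X/def2-TZVP//B3LYP-D3(BJ)/def2-SVP in the gas phase. For the step as a whole we write a reaction energy of -40.6 kcal/mol in electronic energy between the separate, relaxed molecules of the two sides at M06-2X/def2-TZVP//B3LYP-D3(BJ)/def2-SVP in the gas phase. As for the shift, going from B3LYP-D3(BJ)/def2-SVP to M06-2X/def2-TZVP//B3LYP-D3(BJ)/def2-SVP, in electronic energy in the gas phase, raises the barrier, counted from the separated molecules, by 6.7 kcal/mol.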